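Student: When nitrous oxide meets this aryl alkyne, which bonds change, and how high is the barrier?

Tutor: Your first question can be answered from the drawing alone, and the second needs the calculation, so let us begin with the drawing: `[N-:6]=[N+:9]=[O:7].COc1ccc([C:2]#[CH:3])cc1>>COc1ccc(-[c:2]2[o:7][n:9][n:6][cH:3]2)cc1`.

In the alkyne, C2 and C3 are the two carbons of the triple bond. C2 carries the benzene ring, which has a methoxy group in the para position, and C3 carries one hydrogen. In the other partner, N9 is the central atom with a formal plus charge, N6 is the terminal nitrogen with a formal minus charge, and O7 is the terminal oxygen.

As drawn, from left to right, this step is a 1,3-dipolar cycloaddition of nitrous oxide to an alkyne.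

Two bonds form, O7-C2 and N6-C3. The terminal oxygen goes to the carbon bearing the benzene ring, and the terminal nitrogen goes to the carbon bearing the hydrogen. N9 gains no new partner. In the drawn product, `COc1ccc(-[c:2]2[cH:3][n:6][n:9][o:7]2)cc1`, the atoms C2, O7, N9, N6 and C3 make up a five-membered ring. O7, N9 and N6 are still joined in a chain, now as part of that ring. C2-C3 is drawn triple on the left and as a ring bond on the right. The benzene ring and its methoxy group appear unchanged on C2.

We need two conventions for the walk along the path. Here energies are given in electronic energy at B3LYP-D3(BJ)/def2-SVP in the gas phase and a barrier is counted from the complex of the two partners, unless something else is named. Also, the charges are IAO charges and the bond orders are of Wiberg's kind, in the IAO basis.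

Keep your eye on O7-C2 and N6-C3 as we go. In the calculation, the point at 1% of the stretch of the path in which the bonds change has an electronic energy at B3LYP-D3(BJ)/def2-SVP in the gas phase of 17.2 kcal/mol above the complex of the two partners, with 2.49 Å for O7-C2 (bond order 0.06), 2.35 Å for N6-C3 (0.08).

Where does the transition state lie? The transition state comes at 30% of the stretch of the path in which the bonds change.

How high does it stand? The climb comes out as a barrier of 26.7 kcal/mol at B3LYP-D3(BJ)/def2-SVP in the gas phase, in electronic energy, above the complex of the two partners. Beside it stands a barrier of 31.3 kcal/mol at ωB97M-V/def2-TZVP//B3LYP-D3(BJ)/def2-SVP in the gas phase, in electronic energy, above the complex of the two partners.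

Is this transition state early or late? Early or late is judged here by the bond orders: on average the two forming bonds have come 26% of their way at the transition state (early under 40%, late over 60%), which makes it early; the place on the way, in per cent of the stretch, is a second measure.

Do O7-C2 and N6-C3 change together or one after the other? Along the path N6-C3 changes before O7-C2. In figures, N6-C3 reaches half of its change at 43% of the stretch of the path in which the bonds change, and O7-C2 reaches half of its change at 61% of that stretch. Along the path the bonds change in one stage.

Now look at O7-C2 and N6-C3 once more. Here, the point at 75% of the stretch of the path in which the bonds change has an electronic energy at B3LYP-D3(BJ)/def2-SVP in the gas phase of 7.7 kcal/mol below the complex of the two partners, with 1.77 Å for O7-C2 (bond order 0.77), 1.46 Å for N6-C3 (1.10).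

Note that the point at 75% of that stretch is not the path's end: its energy stands 35.0 kcal/mol above the minimum at the product end of the path. The step as a whole has a -42.7 kcal/mol reaction energy at B3LYP-D3(BJ)/def2-SVP in the gas phase, in electronic energy, between the minima at the two ends of the path.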